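`COC(=O)O[CH2:7][C:9](=O)[N:5]=[N+:4]=[N-:8]>>COC(=O)O[CH2:7][N:5]=[C:9]=O.[N:4]#[N:8]`

`CC(=O)OC[CH2:7][C:9](=O)[N:5]=[N+:4]=[N-:8]>>CC(=O)OC[CH2:7][N:5]=[C:9]=O.[N:4]#[N:8]`

Each of the two reactions drawn here, read from left to right, is a Curtius rearrangement.

What stays the same in both reactions is the reacting core: a methylene carbon C7 joined to a carbonyl carbon C9, which carries the azide chain N5, N4, N8. Each reactant is an acyl azide, with N5 bound to C9 and N4 the central nitrogen of the chain. In the methoxycarbonyloxy member and the acetoxymethyl member alike, the bond C7-N5 forms, while C7-C9 and N5-N4 break. C9-N5 rises to a double bond, N4-N8 rises to a triple bond, and C9 keeps its oxygen. The one group that is changed is the group on C7. In the methoxycarbonyloxy member, C7 bears an oxygen atom, which links it to a carbonyl carbon carrying a methoxy group. In the acetoxymethyl member, C7 bears a second methylene carbon, and that carbon bears the oxygen of an acetate. In each case the changed group stands directly on C7, an atom that gains one bond and loses another. Each reaction gives two products: an isocyanate, in which N5 links C7 to C9, and dinitrogen, made of N4 and N8.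

The numbers compared are barriers at B3LYP-D3(BJ)/def2-SVP in the gas phase; both members' barriers are counted from the reactant at its lowest located minimum; each structure is optimised at B3LYP-D3(BJ)/def2-SVP, and the harmonic frequencies are computed on it at the same level; at 1.0 kcal/mol or less a gap counts as too close to call; 298.15 K and 1 atm, ideal gas, are the conditions of the free energies.

In electronic energy the calculation gives 38.3 kcal/mol for the methoxycarbonyloxy member and 36.1 kcal/mol for the acetoxymethyl member: the two lie 2.2 kcal/mol apart, and the acetoxymethyl member has the lower barrier.

The methoxycarbonyloxy member comes to a barrier of 34.5 kcal/mol in free energy, the acetoxymethyl member to one of 32.9 kcal/mol, a gap of 1.6 kcal/mol with the acetoxymethyl member as the lower.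

Going from electronic energy to free energy, the barrier of the methoxycarbonyloxy member moves by -3.8 kcal/mol, that of the acetoxymethyl member by -3.2 kcal/mol; the gap between the two, counted as the acetoxymethyl member's barrier less the methoxycarbonyloxy member's, changes from -2.2 kcal/mol to -1.6 kcal/mol, by 0.6 kcal/mol.

Among 297 counted pairs that 203 reactions of the class form, a barrier's move has a median size of 3.7 kcal/mol, a gap's move one of 0.4 kcal/mol, and eight of ten gaps move by no more than 0.6 kcal/mol; where the gap is called in electronic energy, in 146 pairs, the order holds in free energy in 126, turns in none and is too close to call in 20; this pair is among those counted.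

As for a further pair of this class, the estimate of the gap in free energy is the gap in electronic energy, to within 0.6 kcal/mol in eight cases of ten; against a gap's 0.4 kcal/mol, a barrier's own median move is 3.7 kcal/mol: twice as much or more; how true the harmonic treatment is lies outside these numbers.

The gap of this pair moves by 0.6 kcal/mol, which lies within the 0.6 kcal/mol that covers eight cases of ten; the order of the two holds, with the acetoxymethyl member the lower in electronic energy as in free energy.

How often such an estimate holds was counted on some computed cases of the class; for further cases it may hold less often.

On the same geometries the more reliable ωB97M-V/def2-TZVP gives electronic barriers of 31.0 kcal/mol for the methoxycarbonyloxy member and 28.1 kcal/mol for the acetoxymethyl member.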